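What could the forecaster see? It had the structures and the bonds that change, and it had no number of the calculation. The step as drawn is `c12n(/c(n(c1cccc2)CC(=O)O)=N/[NH:3][CH2:2])C(C(=O)O)=O.C(#N)[CH:7]=[CH2:6]>>O=C(C(=O)O)n1/c(n(c2ccccc12)CC(O)=O)=N/[NH:3][CH2:2][CH2:6][CH:7]C#N`.

What happens here is an addition of a carbon radical to an alkene that carries an acceptor group.

What do the structures show? The substrate `OC(=O)C(=O)n1c2c(cccc2)n(/c1=N\[NH:3][CH2:2])CC(=O)O` carries its radical centre C2 on N3. The acrylonitrile `[CH:7](=[CH2:6])C#N` has its double bond between C6 and C7, with the cyano group on C7. C2-C6 forms, C6-C7 falls to a single bond, and the product has its radical centre drawn on C7.

How would somebody reach a barrier from this? The forecaster reasoned that the lone pair on N3 would feed the half-filled orbital at C2 and make the radical strongly nucleophilic. It expected polar charge transfer from the radical to the alkene to lower the barrier. It also thought that attack at the terminal carbon would give a delocalised radical next to the cyano group. Two effects should work against this. C2 should lose part of its stabilisation from the nitrogen lone pair as it pyramidalises. N3 should be a slightly weaker donor through conjugation with the ring that bears the oxalyl group. The forecaster also expected the barrier to include the loss of the weak attractions between the partners. It assumed a further penalty from stiffening the soft modes between the two molecules.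

What would the forming bond look like? The forecaster expected an early transition state. With such a transition state, the forming bond should remain long.

How large is the barrier? Barriers start from the two partners' complex, in gas-phase free energy (298 K, 1 atm, Grimme's treatment of low modes). Both energies and geometries come from OrbMol v2, a neural network potential. In the calculation this step has a barrier of 3.6 kcal/mol. The blind forecast of 7.0 kcal/mol for the barrier was 3.4 kcal/mol too high. The barrier counts from a single arrangement and conformer of the partners, and a lower one may exist.

What does the step yield in energy? The computed step carries a -18.8 kcal/mol reaction energy, from start to end of the path.

What happens to the bonds beside the new one? The double bond of the acrylonitrile shows C6-C7 at 1.33 Å at the reactant end, a C6-C7 distance of 1.35 Å at the saddle point and a C6-C7 distance of 1.49 Å in the path's last minimum. The bond at the radical carbon of the substrate shows N3-C2 of length 1.38 Å at the reactant end, an N3-C2 distance of 1.37 Å in the transition state and an N3-C2 distance of 1.45 Å at the product end.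

One question remains, the new bond itself. In the product the two carbons show C2-C6 of length 1.55 Å at the product end. At the saddle point the same pair stands at a C2-C6 distance of 2.50 Å at the transition state. The forecast of 2.35 Å for C2-C6 turned out 0.15 Å too short. The potential mimics ωB97M-V/def2-TZVPD. A hydrogen bond that is not drawn joins a hydroxyl hydrogen of the substrate to a nitrile nitrogen of the acrylonitrile at the saddle point and at the end.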